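The bonds to be made and broken can be read, by their atom labels, from the reaction as drawn: `C/[N+:8]([CH2-:5])=[CH:9]\c1ccc(F)cc1.C[CH:1]=[CH2:6]>>C[N:8]1[CH2:5][CH2:6][C@H:1](C)[C@H:9]1c1ccc(F)cc1`. As drawn, from left to right, this step is a 1,3-dipolar cycloaddition of an azomethine ylide to an alkene. C9-C1 and C5-C6 are the two new bonds on the product side. No pair of bonded atoms is parted outright: C9-N8 drops to a single bond, and C1-C6 drops to a single bond. The ylide on the left is neutral overall but is drawn with two formal charges. N8 carries the plus charge and a methyl group, C5 is a methylene end with the minus charge, and C9 carries one hydrogen and a para-fluorophenyl group. The alkene is propene: C1 carries one hydrogen and a methyl group, and C6 is a methylene end. The product is a pyrrolidine with no formal charges, a five-membered ring of N8, C5, C6, C1 and C9. C5 and C6 are its two methylene groups. C1 and C9 are neighbouring stereocentres, each drawn with a defined configuration. The comparison is of electronic energies in the gas phase; one set of geometries, optimised at B3LYP-D3(BJ)/def2-SVP, serves both levels; by reaction energy is meant the difference between the separate, relaxed molecules of the two sides. At M06-2X/def2-TZVP this step's reaction energy is -70.8 kcal/mol; at ωB97M-V/def2-TZVP it is -76.5 kcal/mol: the reaction energy shifts by -5.7 kcal/mol. Among the 449 steps counted for this class, the shift has a median of -4.5 kcal/mol, eight of ten from -5.3 kcal/mol to -3.6 kcal/mol; among those counted, this step lies under that span. With a further step of this class in hand, its reaction energy at M06-2X/def2-TZVP less 4.5 kcal/mol stands for the one at ωB97M-V/def2-TZVP, usually to within 0.9 kcal/mol, as far as that span reaches from the median; what the margin covers is the shift's spread among the counted steps, not the error of either level. On this step: -70.8 kcal/mol less 4.5 kcal/mol gives -75.3 kcal/mol; the value computed at ωB97M-V/def2-TZVP is -76.5 kcal/mol, a gap of 1.2 kcal/mol, outside the margin.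

How often such an estimate holds was counted on some computed cases of the class; for further cases it may hold less often.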